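Let us put the step on the board: `[CH:5]#[N+:8][S-:9].C/[CH:7]=[N:3]/c1ccc(F)cc1>>C[C@@H:7]1[S:9][N:8]=[CH:5][N:3]1c1ccc(F)cc1`.

Two bonds have to be made, C5-N3 and S9-C7. Nothing breaks outright. N3-C7 drops to a single bond, and C5-N8, drawn triple on the left, stands double on the right. As drawn, from left to right, this step is a 1,3-dipolar cycloaddition of a nitrile sulfide to an imine. Partner A is `[CH:5]#[N+:8][S-:9]`, which bears C5, N8 and S9, and partner B is `C/[CH:7]=[N:3]/c1ccc(F)cc1`, which bears N3 and C7.

Now we look at what sits on the reacting atoms. C5 carries one hydrogen and is otherwise bound to N8. S9 is a terminal atom bound to N8 alone. C7 carries a methyl group and a hydrogen, and N3 carries a fluorophenyl ring. The product is a five-membered ring. Walking round it we meet C7, S9, N8, C5 and N3, with the methyl group on C7.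

That leaves us with questions. Which of the two new bonds has come further at the saddle point? Where between the two ends does that saddle point lie? Which partner gives electrons to which? What does it cost to bend each partner into shape, and how high is the climb?

We take the geometry now. The optimised transition state has 2.03 Å for C5-N3 and 2.88 Å for S9-C7 at the transition state. The calculation also finds a single imaginary frequency of 317i cm-1. Which bonds stretch in that mode? C5-N3 makes up 88% of the stretching of the two forming bonds in the imaginary mode, and S9-C7 makes up 12% of the stretching of the two forming bonds in the imaginary mode.

We need a yardstick for bond change as well: charges are IAO charges and bond orders are Wiberg bond orders in the IAO basis, at B3LYP-D3(BJ)/def2-SVP. C5-N3 has made 29% of its change in bond order at the transition state, and S9-C7 has made 19% of its change in bond order. The two multiple bonds on the board show C5-N8 with a bond order of 2.25 and N3-C7 with a bond order of 1.66. On average the two forming bonds stand at 24% of their change in bond order. Placing it on the path, this is an early transition state.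

Charge moves between the partners: partner B has given up 0.09 e of charge at the transition state, and partner A has taken up 0.09 e of charge at the transition state. How do the frontier orbitals line up? The gap from the HOMO of partner B to the LUMO of partner A at B3LYP-D3(BJ)/def2-SVP, 5.6 eV, is larger than the gap from the HOMO of partner A to the LUMO of partner B at B3LYP-D3(BJ)/def2-SVP, 5.2 eV.

Now we turn to energies, and we fix the convention: unless the sentence names something else, read every energy as electronic energy at B3LYP-D3(BJ)/def2-TZVP on geometries from B3LYP-D3(BJ)/def2-SVP in the gas phase and every barrier as measured from the separated molecules. Bending each partner into its saddle-point shape has a price. The electronic distortion energy of partner A at B3LYP-D3(BJ)/def2-SVP in the gas phase, 14.4 kcal/mol, is larger than that of partner B, 2.2 kcal/mol. Set against that, the calculation has an electronic interaction energy of -17.8 kcal/mol between the two distorted partners at the transition state at B3LYP-D3(BJ)/def2-SVP in the gas phase.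

How high is the climb? The calculation gives a barrier of 1.6 kcal/mol at B3LYP-D3(BJ)/def2-TZVP//B3LYP-D3(BJ)/def2-SVP in the gas phase, in electronic energy, above the separated molecules. The same saddle point carries a barrier of 9.2 kcal/mol at B3LYP-D3(BJ)/def2-TZVP//B3LYP-D3(BJ)/def2-SVP in the gas phase, in electronic energy, above the complex of the two partners. Where does the step end? It closes with a -40.0 kcal/mol reaction energy at B3LYP-D3(BJ)/def2-TZVP//B3LYP-D3(BJ)/def2-SVP in the gas phase, in electronic energy, between the separate, relaxed molecules of the two sides. With the geometries unchanged, a better level, ωB97M-V/def2-TZVP, gives this step a reaction energy of -48.3 kcal/mol.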